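`C/[C:2](=[CH:5]/[C:4](C(F)(F)F)=[O:9])[O:8][C:7](=O)c1cccc([N+](=O)[O-])c1>>C[C:2](/[CH:5]=[C:4](/C(F)(F)F)[O:9][C:7](=O)c1cccc([N+](=O)[O-])c1)=[O:8]`

`C/[C:2](=[CH:5]/[C:4](C(F)(F)F)=[O:9])[O:8][C:7](=O)c1ccccc1F>>C[C:2](/[CH:5]=[C:4](/C(F)(F)F)[O:9][C:7](=O)c1ccccc1F)=[O:8]`

Read from left to right, both reactions drawn here are of one class: each is a 1,5-shift of an acyl group between the two oxygens of an enol ester of a 1,3-dicarbonyl compound.

The one thing that differs between these two drawings is the aryl ring on the acyl carbon C7: the 3-nitrophenyl member has a nitro group on that ring, and the 2-fluorophenyl member has a fluorine. Everything else is common to both. Each starting material is built on a three-carbon chain, C2, C5 and C4. C2 carries a methyl group and the ester oxygen O8, and it is double-bonded to C5, which bears one hydrogen. C4 is a ketone carbon, double-bonded to O9, and it carries a trifluoromethyl group. O8 is joined to C7, which has its own carbonyl oxygen and the aryl ring. In both reactions the new bond O9-C7 forms and O8-C7 breaks. Along the chain, C2-O8 rises to a double bond, O9-C4 drops to a single bond, C4-C5 rises to a double bond, and C5-C2 drops to a single bond. The changed ring sits on C7, the atom that gains one oxygen and loses the other. In the 3-nitrophenyl member, the nitro group stands two ring bonds from the ring carbon attached to C7; in the 2-fluorophenyl member, the fluorine stands one ring bond from it. Each product is again an enol ester: C2 is now a methyl ketone carbon, and C4, double-bonded to C5, carries the trifluoromethyl group and O9, which holds the acyl group.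

The numbers compared are barriers at B3LYP-D3(BJ)/def2-SVP in the gas phase; the geometries come from B3LYP-D3(BJ)/def2-SVP for both kinds of energy, the harmonic frequencies from the same level; the two barriers have the same kind of zero: the reactant at its lowest located minimum; at 1.0 kcal/mol or less a gap counts as too close to call; for the free energies every molecule counts as an ideal gas at 1 atm and 298.15 K.

For the 3-nitrophenyl member the barrier in electronic energy is 15.7 kcal/mol, for the 2-fluorophenyl member it is 13.8 kcal/mol; the gap is 1.9 kcal/mol, and the lower barrier is the 2-fluorophenyl member's.

The 3-nitrophenyl member comes to a barrier of 15.9 kcal/mol in free energy, the 2-fluorophenyl member to one of 14.0 kcal/mol; between the two lies a gap of 1.9 kcal/mol, the 2-fluorophenyl member being the lower.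

Between electronic energy and free energy the two barriers move by +0.2 kcal/mol (the 3-nitrophenyl member) and +0.2 kcal/mol (the 2-fluorophenyl member); the gap, the 2-fluorophenyl member's barrier less the 3-nitrophenyl member's, stays at -1.9 kcal/mol: unchanged to the tenth.

Over 311 counted pairs, made of 235 reactions of this class, the same change of the kind of energy moves a barrier by 0.6 kcal/mol in the median and a pair's gap by 0.4 kcal/mol, sizes without sign; eight of ten gaps move by 0.7 kcal/mol or less; where the gap is called in electronic energy, in 175 pairs, the order holds in free energy in 148, turns in none and is too close to call in 27; this pair is among those counted.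

Should a further pair of this class come up, the gap in electronic energy carries over to free energy as it is, within 0.7 kcal/mol in eight cases of ten; a barrier by itself moves by 0.6 kcal/mol in the median, more than a gap (0.4 kcal/mol) but less than twice as far; what is counted is what the change of the kind of energy does to a pair's gap, not the error of the harmonic treatment.

Worked on this pair: a move of 0.0 kcal/mol, within the allowance of 0.7 kcal/mol; the order of the two holds, with the 2-fluorophenyl member the lower in electronic energy as in free energy.

How often such an estimate holds was counted on some computed cases of the class; for further cases it may hold less often.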